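Which bonds have to be made and broken in `CCC(=O)[C:1]1=[CH:2][C:3](=O)[C:4]1(C)C>>CCC(=O)[C:1]([CH:2]=[C:3]=O)=[C:4](C)C`, and how high is the barrier of this step?

C3-C4 is the one bond that has to be broken. What has to be made are the double bonds C3-C2 and C1-C4, out of single bonds already in place, and the double bond C2-C1 gives way to a single one. As drawn, from left to right, this step is an electrocyclic ring opening of a cyclobutenone to a vinylketene.

Let us take the reactant atom by atom. It is drawn with a four-membered ring of carbon atoms, and C1, C2, C3 and C4 are its members. C1 and C2 share the ring's double bond. C1 carries the propanoyl group, whose carbonyl carbon bears an ethyl group, and it is also bonded to C4. C2 carries one hydrogen beside its two ring neighbours. C3 is the ring's carbonyl carbon, doubly bonded to its oxygen, and it links C2 to C4. C4 is a saturated carbon bearing two methyl groups.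

With C3-C4 broken the ring is open, and the product is an open chain. C3-C2 rises to a double bond, so C3 now bears two double bonds, one to C2 and one to its oxygen. C1-C4 rises to a double bond, so C4 now bears its two methyl groups at the end of a new alkene. C2-C1 drops to a single bond, and C1 keeps the propanoyl group.

Both barriers are electronic energies in the gas phase, counted from the reactant at its lowest located minimum, on geometries from B3LYP-D3(BJ)/def2-SVP. +1.2 kcal/mol: by so much this step's barrier moves from M06-2X/def2-TZVP, 31.7 kcal/mol, to ωB97M-V/def2-TZVP, 32.9 kcal/mol. The class's own record, 578 steps computed alike: a median move of +0.8 kcal/mol, eight of ten from +0.4 kcal/mol to +1.2 kcal/mol: this step lies at the upper edge of that span. A next step of this class computed alike: its barrier at M06-2X/def2-TZVP plus the class's median, give or take 0.4 kcal/mol, is what to expect at ωB97M-V/def2-TZVP: it held in eight of ten or more of these steps. On this step itself 31.7 kcal/mol with the median added gives 32.5 kcal/mol, 0.4 kcal/mol from the 32.9 kcal/mol at ωB97M-V/def2-TZVP: within that allowance.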